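On the left of `CC(=O)[CH:4]([N:8]=[C:9]=O)[O:2]C>>CC(=O)/[CH:4]=[N:8]/[C:9](=O)[O:2]C`, C4 carries four different things: a hydrogen, an acetyl group, the methoxy oxygen O2 and the isocyanate nitrogen N8. The steps of one class all share one pattern of changing bonds between the same elements; in this step a carbon-oxygen bond forms, a carbon-oxygen bond breaks, a carbon-nitrogen single bond becomes a double bond and a carbon-nitrogen double bond becomes a single bond; the members are steps that start from one molecule, taken from a public data set and computed anew. The sorting looks at the changing bonds and at which of them share an atom, at nothing beyond in the molecule; the members hold up to 9 non-hydrogen atoms. C4 is a saturated carbon with two heteroatoms on it, and the ketone carbonyl of the acetyl group stands right next to it. O2 has a methyl group as its other neighbour. N8 is joined to C4 by a single bond and to C9 by a double bond. C9 is the carbon of the isocyanate group: it has that double bond to N8 and a second double bond to its terminal oxygen, and it carries neither hydrogen nor a carbon group. O2, C4, N8 and C9 are linked in a chain in that order, with O2 and C9 at its two ends. In this step the C9-O2 bond forms and the C4-O2 bond breaks, which puts the methoxy group on C9. C9-N8 drops to a single bond and C4-N8 rises to a double bond. At the saddle point these four reacting atoms form a ring of four atoms. The product is an imine: C4 now bears its hydrogen, the acetyl group and a double bond to N8, while N8 bears a methoxycarbonyl group, with C9 as its carbonyl carbon and O2 as its ester oxygen. The two barriers told here count from the minimum at the reactant end of the path; in this class one molecule passes through the saddle point; all at B3LYP-D3(BJ)/def2-SVP, geometries and harmonic frequencies too, as an ideal gas at 298.15 K and 1 atm. From electronic to Gibbs free energy a barrier adds three changes: zero-point energy, thermal enthalpy, and entropy times minus the temperature. This step's barrier: 45.5 kcal/mol in electronic energy, 44.5 kcal/mol in free energy; the correction is -1.0 kcal/mol. Four in five of 66 counted steps of the class show a correction from -2.9 kcal/mol to -0.5 kcal/mol, median -1.5 kcal/mol; this step's correction lies inside that range. The rule to carry over: electronic barrier less 1.5 kcal/mol gives the barrier in free energy, within 1.4 kcal/mol for at least four in five counted steps. For this step the median correction gives 44.0 kcal/mol, the computed barrier 44.5 kcal/mol: a gap of 0.5 kcal/mol, inside the margin.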